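In `COC(=O)[C:6]([C:1](C(F)F)=[CH2:7])=[N+:8]=[N-:2]>>COC(=O)[C:6]1=[C:1](C(F)F)[CH2:7][N:2]=[N:8]1` one bond has to be made, C7-N2; C7-C1 drops to a single bond and C1-C6 rises to a double bond. As drawn, from left to right, this step is a 1,5-electrocyclisation of a vinyldiazo compound to a 3H-pyrazole. The reactant `[CH2:7]=[C:1]([C:6](=[N+:8]=[N-:2])C(=O)OC)C(F)F` carries two groups on C6, a methyl ester group and the diazo unit, in which N8 is the inner nitrogen with a formal positive charge and N2 the terminal nitrogen with a formal negative charge. C6 is also joined to C1, the inner carbon of the vinyl group, and C1 bears a difluoromethyl group. C7 is the methylene end of that vinyl group. The carbon-nitrogen bond at C6 is drawn double in the reactant and single in the product. The product `COC(=O)[C:6]1=[C:1](C(F)F)[CH2:7][N:2]=[N:8]1` is a neutral five-membered ring of C6, C1, C7, N2 and N8, with the ester group on C6, the difluoromethyl group on C1, and two hydrogens and the new bond to N2 on C7. Both barriers are electronic energies in the gas phase, counted from the reactant at its lowest located minimum, on geometries from B3LYP-D3(BJ)/def2-SVP. At B3LYP-D3(BJ)/def2-SVP this step's barrier is 30.2 kcal/mol, at B3LYP-D3(BJ)/def2-TZVP 30.3 kcal/mol: a move by +0.1 kcal/mol. The class's own record, 99 steps computed alike: a median move of +0.1 kcal/mol, eight of ten from -0.5 kcal/mol to +0.4 kcal/mol: this step lies inside that span. A small median move, +0.1 kcal/mol: the allowance is what to mind; the class's median added to the barrier at B3LYP-D3(BJ)/def2-SVP estimates the barrier at B3LYP-D3(BJ)/def2-TZVP for a next step computed alike, 0.6 kcal/mol being the allowance: in the class itself that held for eight of ten or more of the steps. With no median added, this step's two barriers, 30.2 kcal/mol and 30.3 kcal/mol, are 0.1 kcal/mol apart; the median puts the sum at 30.3 kcal/mol, a distance of 0.0 kcal/mol: within the allowance. The 99 steps counted include this step.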